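`C[C@@H:7](Oc1ccccc1)[C:3](=O)[N:1]=[N+:5]=[N-:4]`

Let us begin at the board with what is drawn. C7 carries a methyl group, a phenoxy group and a hydrogen, and it is a stereocentre. Next to it stands C3, a carbonyl carbon, and on C3 sits a chain of three nitrogens, N1, N5 and N4, with a formal plus on N5 and a formal minus on N4. Here is the step: `C[C@@H:7](Oc1ccccc1)[C:3](=O)[N:1]=[N+:5]=[N-:4]>>C[C@@H:7](Oc1ccccc1)[N:1]=[C:3]=O.[N:5]#[N:4]`. The step drawn here, read from left to right, is a Curtius rearrangement. Reading across, we see that C7-C3 breaks, N1-N5 breaks and C7-N1 forms, while C3-N1 rises to a double bond and N5-N4 to a triple bond. N5 and N4 leave as a molecule of nitrogen.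

How high is the saddle point on the way there? And once we have it, which number do we call the barrier? The level is ωB97M-V/def2-TZVP//B3LYP-D3(BJ)/def2-SVP in the gas phase and the energies are given in electronic energy, unless something else is named; a barrier is counted from the reactant at its lowest located minimum.

We start from the bare electronic energy, where the calculation gives a barrier in electronic energy above the reactant at its lowest located minimum at ωB97M-V/def2-TZVP//B3LYP-D3(BJ)/def2-SVP in the gas phase that comes to 29.0 kcal/mol. With zero-point energy in the count, we have a barrier in electronic energy with zero-point energy above the reactant at its lowest located minimum at ωB97M-V/def2-TZVP//B3LYP-D3(BJ)/def2-SVP in the gas phase that comes to 26.1 kcal/mol. Enthalpy comes next, with a barrier in enthalpy above the reactant at its lowest located minimum at ωB97M-V/def2-TZVP//B3LYP-D3(BJ)/def2-SVP in the gas phase that comes to 26.6 kcal/mol. For the free energy we take the harmonic treatment and write a barrier in free energy (harmonic, 1 atm) above the reactant at its lowest located minimum at ωB97M-V/def2-TZVP//B3LYP-D3(BJ)/def2-SVP in the gas phase that comes to 25.2 kcal/mol. Treating the low modes after Grimme, we have a barrier in free energy (low modes after Grimme, 1 atm) above the reactant at its lowest located minimum at ωB97M-V/def2-TZVP//B3LYP-D3(BJ)/def2-SVP in the gas phase that comes to 25.5 kcal/mol.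

The standard state of a free energy for a dissolved substance is the reference concentration at which that free energy is quoted. The harmonic treatment on the molar footing brings a barrier in free energy (harmonic, 1 M) above the reactant at its lowest located minimum at ωB97M-V/def2-TZVP//B3LYP-D3(BJ)/def2-SVP in the gas phase that comes to 25.2 kcal/mol. The Grimme treatment on that footing brings a barrier in free energy (low modes after Grimme, 1 M) above the reactant at its lowest located minimum at ωB97M-V/def2-TZVP//B3LYP-D3(BJ)/def2-SVP in the gas phase that comes to 25.5 kcal/mol.

From where do we count all this? Each of these barriers starts at the reactant at its lowest located minimum. The path itself starts at a minimum of its own, and from that point we find a barrier in electronic energy above the minimum at the reactant end of the path at ωB97M-V/def2-TZVP//B3LYP-D3(BJ)/def2-SVP in the gas phase that comes to 28.4 kcal/mol.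

Where does the step lead? The path closes with a reaction energy in electronic energy between the minima at the two ends of the path at ωB97M-V/def2-TZVP//B3LYP-D3(BJ)/def2-SVP in the gas phase that comes to -60.8 kcal/mol. The step also shows a reaction energy in electronic energy between the minima at the two ends of the path at B3LYP-D3(BJ)/def2-SVP in the gas phase that comes to -52.7 kcal/mol.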